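Which bonds have to be made and broken here: `c1cc([C:6]#[C:1][CH2:5][O:4][CH:3]=[CH2:9])co1>>c1cc([C:6]([CH2:9][CH:3]=[O:4])=[C:1]=[CH2:5])co1`? You make one, C9-C6, and you break one, O4-C5. Where do these atoms sit? On the left, O4 is an ether oxygen with two neighbours. One is C3, which carries a double bond to the terminal methylene C9. The other is C5, a methylene joined to the alkyne carbon C1. C1 is triply bonded to C6, and C6 bears the furan ring. That ring stands on C6 on both sides of the arrow, and none of its bonds changes as drawn.

So C9 and C6 are the two ends of one chain: C9, C3, O4, C5, C1, C6. What happens to the rest of that chain when you join its ends and cut it at O4-C5? Walk along it and look at the right-hand structure. C3-O4 rises to a double bond, which makes C3 an aldehyde carbon and leaves O4 bound to C3 alone. C9-C3 drops to a single bond, and C9 is now a methylene between C6 and that aldehyde carbon. C5-C1 rises to a double bond. C1-C6 goes from triple to double, so C5, C1 and C6 make an allene with C1 in the middle and C5 as its terminal methylene. Has any atom come or gone? None has: the product is an isomer of the reactant.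

What shape does all this take at the saddle point? There the reacting atoms form a ring of six atoms: C9, C3, O4, C5, C1 and C6. And how high is the climb to that point?

Energies are electronic, at B3LYP-D3(BJ)/def2-SVP; the barrier is counted from the minimum at the reactant end of the path; each number in a solvent rests on single points at the gas-phase geometries and is set against the gas phase; 0.5 kcal/mol or less counts as about the same. For this rearrangement the calculation finds a barrier of 28.0 kcal/mol in the gas phase. Acetonitrile raises the barrier by 0.3 kcal/mol in the conductor-like model and raises it by 0.4 kcal/mol in SMD: both count as about the same as in the gas phase. Toluene raises the barrier by 0.2 kcal/mol in the conductor-like model and raises it by 0.1 kcal/mol in SMD: both count as about the same as in the gas phase. Acetonitrile and toluene leave the barrier about where the other does, 0.1 kcal/mol apart, both in the conductor-like model. Charges are IAO charges. The labelled atoms are the six of the chain as drawn, C9, C3, O4, C5, C1 and C6, and at them C9-C6 forms, O4-C5 breaks, C3-O4 and C5-C1 each rise to a double bond, C9-C3 drops to a single bond and C1-C6 goes from triple to double. Signs aside, the labelled atoms bear 0.14 e more charge at the transition state than at the reactant end of the path. In every 100 steps computed alike whose labelled atoms bear over 0.10 e more charge, signs aside, at the transition state, acetonitrile in the conductor-like model lowers the barrier in 73, raises it in 7 and leaves it about the same in 20: this step belongs to the 20 with about the same barrier; in SMD acetonitrile leaves this step's barrier about the same.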